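`COC/[CH:8]=[CH:1]/[CH:3]=[CH2:6].FC(F)[CH:5]=[O:7]`

Both reactions start from the same aldehyde, `[O:7]=[CH:5]C(F)F`, whose C5 carries a difluoromethyl group and whose O7 is doubly bonded to C5. Both join it to a four-carbon diene chain running C6, C3, C1, C8. For the methoxymethyl member the reaction is `COC/[CH:8]=[CH:1]/[CH:3]=[CH2:6].FC(F)[CH:5]=[O:7]>>COC[C@H:8]1[CH:1]=[CH:3][CH2:6][C@@H:5](C(F)F)[O:7]1`, and for the hydrogen member it is `[CH2:6]=[CH:3][CH:1]=[CH2:8].FC(F)[CH:5]=[O:7]>>FC(F)[C@@H:5]1[CH2:6][CH:3]=[CH:1][CH2:8][O:7]1`. In each, C6-C5 forms and C8-O7 forms. C5-O7 drops to a single bond, C6-C3 and C1-C8 drop to single bonds, and C3-C1 rises to a double bond. The product in each case is a six-membered ring in which O7 sits between C5 and C8.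

What, then, separates the two reactions? One group on C8. The methoxymethyl member carries a methoxymethyl group there, and the hydrogen member carries a hydrogen atom. C8 is an end of the diene chain and gains a bond in the reaction, the one to O7. The change sits directly on a reacting atom, and the other end of the chain, C6, is the same in both.

What does a group on that carbon do to the barrier? The level is ωB97M-V/def2-TZVP//B3LYP-D3(BJ)/def2-SVP in the gas phase, the energies are given in electronic energy and a barrier is counted from the separated molecules, unless something else is named. In the calculation, going from the hydrogen member to the methoxymethyl member lowers the barrier in electronic energy above the separated molecules at ωB97M-V/def2-TZVP//B3LYP-D3(BJ)/def2-SVP in the gas phase by 4.5 kcal/mol, from 19.5 kcal/mol to 15.0 kcal/mol.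

Next come the transition states, one bond at a time. By bond order is meant the Wiberg bond order in the IAO basis, at B3LYP-D3(BJ)/def2-SVP. The group stands on C8, and the bond that forms there is C8-O7. What length does that bond have in each member? C8-O7 at the transition state of the hydrogen member, 2.10 Å, is shorter than that bond at the transition state of the methoxymethyl member, 2.16 Å.

Does the change reach the other end of the chain, where C6-C5 forms? The optimised structures have 2.01 Å for C6-C5 and 2.16 Å for C8-O7 at the transition state of the methoxymethyl member, beside 2.03 Å for C6-C5 and 2.10 Å for C8-O7 at the transition state of the hydrogen member.

How far have the two new bonds come in each member? The two members are about the same in the C6-C5 distance, the share of its change in bond order that C6-C5 has made and the share of its change in bond order that C8-O7 has made, all at the transition state.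

Within the methoxymethyl member, which of its two new bonds has come further? At the transition state of the methoxymethyl member, C8-O7 is less advanced than C6-C5.

Where on the path between reactants and product do the two transition states stand? The transition state is early in both members.

The two products differ by the one group on C8. Where does the step end for each member? The reaction energy in electronic energy between the separate, relaxed molecules of the two sides at ωB97M-V/def2-TZVP//B3LYP-D3(BJ)/def2-SVP in the gas phase for the hydrogen member, -33.9 kcal/mol, and that for the methoxymethyl member, -34.0 kcal/mol, are about the same.

And what do the two barriers look like at the level of the geometries themselves? The barrier in electronic energy above the separated molecules at B3LYP-D3(BJ)/def2-SVP in the gas phase for the methoxymethyl member, 8.4 kcal/mol, is lower than that for the hydrogen member, 13.8 kcal/mol.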